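How does this open chain close up into two rings, and how high is the climb on the way?

Good question, and we can start from the drawing, `OC/[C:6](=[CH:1]\CCCC[CH:5]=[CH2:9])[CH:8]=[CH2:2]>>OC[C:6]1=[CH:8][CH2:2][CH2:9][C@@H:5]2CCCC[C@@H:1]21`, looking at the groups on the reacting atoms. C6 carries the hydroxymethyl group. C1 carries a chain of four methylene carbons, and that chain ends at C5. C5 is double-bonded to C9, a methylene end, and C8 is double-bonded to C2, another methylene end. C8 is joined to C6, and C6 is double-bonded to C1. The step drawn here, read from left to right, is an intramolecular Diels-Alder reaction.

Reading across the arrow, C1-C5 and C2-C9 are the two new bonds. C6-C8 rises to a double bond, while C1-C6, C8-C2 and C5-C9 each drop to a single bond. The product as drawn holds two six-membered rings that share one bond.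

What would one expect from these structures alone? The forecaster reasoned that the hydroxymethyl group would stand away from the reacting ends and would donate only weakly. It expected no strong polarization, so the path should run in one stage. It reasoned that the chain would hold C1 and C5 close, so C1-C5 should change before C2-C9. The forecaster thought that neither reacting unit would be activated, so the transition state should be central. The forecaster argued that the addition should be demanding and that the chain should remove much of the cost.

Now to the calculation. From here on, unless the sentence names something else, read every energy as electronic energy at B3LYP-D3(BJ)/def2-SVP in the gas phase and every barrier as measured from the minimum at the reactant end of the path. By bond order is meant the Wiberg bond order in the IAO basis.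

Take C1-C5 and C2-C9 as the two bonds to watch: at 25% of the stretch of the path in which the bonds change, the electronic energy at B3LYP-D3(BJ)/def2-SVP in the gas phase is 16.3 kcal/mol above the minimum at the reactant end of the path, with C1-C5 at 2.58 Å (bond order 0.12), C2-C9 at 2.41 Å (0.16).

Where does the transition state lie? The transition state is reached at 45% of the stretch of the path in which the bonds change. The blind forecast that the transition state would be central does not hold: at the transition state the two forming bonds stand, on average, at 36% of their change in bond order; under 40% counts as early and over 60% as late, so it is early; the per cent of the stretch measures something else, the place on the way.

How high is that saddle point? The calculation gives a barrier that comes to 25.9 kcal/mol above the minimum at the reactant end of the path, in electronic energy at ωB97M-V/def2-TZVP//B3LYP-D3(BJ)/def2-SVP in the gas phase. Beside that stands a barrier that comes to 20.4 kcal/mol above the minimum at the reactant end of the path, in electronic energy at B3LYP-D3(BJ)/def2-SVP in the gas phase. The blind forecast of 23.0 kcal/mol for the barrier in electronic energy above the minimum at the reactant end of the path at B3LYP-D3(BJ)/def2-SVP in the gas phase proved 2.6 kcal/mol too high.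

On the sequence of the two new bonds, the blind forecast that C1-C5 would change before C2-C9 along the path has the numbers leaning against it: they put C2-C9 ahead, though not by enough on every measure for a firm call. The forecast that the path would run in one stage holds: along the path the bonds change in one stage.

Read C1-C5 and C2-C9 once more: at 49% of the stretch of the path in which the bonds change, the electronic energy at B3LYP-D3(BJ)/def2-SVP in the gas phase is 20.2 kcal/mol above the minimum at the reactant end of the path, with C1-C5 at 2.36 Å (bond order 0.36), C2-C9 at 2.12 Å (0.47). From the point at 49% of that stretch the energy has 56.3 kcal/mol yet to fall to the minimum at the product end of the path. The step as a whole carries a reaction energy of -36.1 kcal/mol between the minima at the two ends of the path, in electronic energy at B3LYP-D3(BJ)/def2-SVP in the gas phase.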